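The forecaster thought first of the five-membered ring in `Cl[C:3]1=[CH:2][CH:1]=[CH:6]C1.CN(C)C(=O)[C:9]#[CH:7]>>CN(C)C(=O)[C:9]1=[CH:7][C@:3]2(Cl)C[C@H:6]1[CH:1]=[CH:2]2` and expected it to act as the diene through C3, C2, C1 and C6. The drawing itself settles which bonds are made: two bonds form, C3-C7 and C6-C9. A new six-membered ring closes through C3, C2, C1, C6, C9 and C7, and the methylene carbon of the old ring becomes a bridge between C3 and C6. The chlorine stays on C3 and the dimethylamide group stays on C9. In the drawn structures C2-C1 rises to a double bond, while C3-C2 and C1-C6 drop to single bonds and C7-C9 drops from a triple to a double bond. The step drawn here, read from left to right, is a Diels-Alder reaction with an alkyne as the dienophile. Turning an acyl group about its bond to the alkyne carbon can give more than one saddle point, and only one of them is given here, so its barrier is not shown to be the lowest; a check of eight reactions of amide, aldehyde, trifluoromethyl ketone and diester alkynes (b3lyp-d3bj with def2-svp, up to five starts each) found two to four, the two lowest about the same in height on six, close on two. Partner A is `Cl[C:3]1=[CH:2][CH:1]=[CH:6]C1`, which bears C1, C2, C3 and C6, and partner B is `[CH:7]#[C:9]C(=O)N(C)C`, which bears C7 and C9.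

The forecaster reasoned that a ring locked in the right shape would hold the ends of the diene close to the ideal distance for the alkyne. It reasoned that the amide carbonyl conjugated with the triple bond would lower the empty orbital of the alkyne. The forecaster judged a tertiary amide a weaker activator than an ester or a ketone. The forecaster thought an alkyne a somewhat poorer dienophile than the matching alkene. The forecaster thought the chlorine on C3 a mild deactivator of the diene. From these points the forecaster inferred a single figure for the barrier.

The two forming bonds were a separate question. The forecaster mistook C9 for the electron-poor end of the alkyne, which is in fact C7, the carbon farther from the amide, and so reasoned that C9 would bond to the more nucleophilic end of the diene. It reasoned that the chlorine would place donor character onto C6 through the conjugated system. The forecaster assumed that the chlorine and the adjacent methylene would encumber C3. The forecaster therefore expected C6-C9 to be shorter than C3-C7 at the transition state. The forecaster pictured forming bonds that would still be long and an alkyne that would be only partly bent, and it concluded that the transition state should be early.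

The calculation starts from the saddle point itself. This structure has a single imaginary frequency of 477i cm-1, and the path has a single stage. At the transition state the reacting atoms form a ring of six atoms, with C3, C2, C1 and C6 from partner A and C7 and C9 from partner B.

How far apart do the reacting carbons stand? The optimised structure has C3-C7 at 2.12 Å at the transition state. The forecast of 2.35 Å for C3-C7 was 0.23 Å too long. The second new bond appears as C6-C9 at 2.33 Å. The forecast of 2.15 Å for C6-C9 was 0.18 Å too short. Placed side by side, C6-C9 at the transition state, 2.33 Å, is longer than C3-C7, 2.12 Å. For scale, the path closes with C3-C7 at 1.54 Å at the product end of the path and C6-C9 at 1.55 Å.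

How far have the bonds come in electronic terms? The bond orders are of Wiberg's kind, in the IAO basis and the charges are IAO charges, at B3LYP-D3(BJ)/def2-SVP. The two new bonds appear as C3-C7 with a bond order of 0.38 at the transition state and C6-C9 with a bond order of 0.27. The ring of partner A carries C2-C1 with a bond order of 1.40, C3-C2 with a bond order of 1.39 and C1-C6 with a bond order of 1.49. The alkyne of partner B shows C7-C9 with a bond order of 2.42. C3-C7 has made 39% of its change in bond order, and C6-C9 has made 28% of its change in bond order. On average the two forming bonds stand at 34% of their change in bond order. The blind forecast that the transition state would be early holds: the saddle point is early.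

Charge also passes between the molecules: partner A has given up 0.11 e of charge at the transition state, and partner B has taken up 0.11 e of charge at the transition state. Of the two pairings of frontier orbitals, the gap from the HOMO of partner B to the LUMO of partner A at B3LYP-D3(BJ)/def2-SVP, 5.9 eV, is larger than the gap from the HOMO of partner A to the LUMO of partner B at B3LYP-D3(BJ)/def2-SVP, 5.1 eV.

What remains is the energy. The level is ωB97M-V/def2-TZVP//B3LYP-D3(BJ)/def2-SVP in the gas phase, the energies are given in electronic energy with zero-point energy and a barrier is counted from the separated molecules, unless something else is named. Over the whole step the calculation gives a reaction energy of -34.2 kcal/mol at ωB97M-V/def2-TZVP//B3LYP-D3(BJ)/def2-SVP in the gas phase, in electronic energy with zero-point energy, between the separate, relaxed molecules of the two sides. The cost of reaching the saddle point can be split by partner, and here the electronic distortion energy of partner B at B3LYP-D3(BJ)/def2-SVP in the gas phase, 9.5 kcal/mol, is smaller than that of partner A, 16.9 kcal/mol. The 16.9 kcal/mol of electronic energy to distort partner A, the 9.5 kcal/mol of electronic energy to distort partner B and the electronic interaction energy of -15.7 kcal/mol between them add up to the barrier of 10.7 kcal/mol in electronic energy above the separated molecules at B3LYP-D3(BJ)/def2-SVP in the gas phase. With a continuum placed around the molecules, the barrier, counted from the separated molecules, rises by 1.6 kcal/mol on the way from the gas phase into the SMD (solvation model based on density) continuum model of toluene, at B3LYP-D3(BJ)/def2-SVP, in electronic energy. In the second medium, the barrier, counted from the separated molecules, rises by 2.2 kcal/mol on the way from the gas phase into the SMD (solvation model based on density) continuum model of acetonitrile, at B3LYP-D3(BJ)/def2-SVP, in electronic energy.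

Then comes the height of the barrier itself: level after level on the same structures (the saddle point and the minima on both sides, from B3LYP-D3(BJ)/def2-SVP), the barrier in electronic energy with zero-point energy above the separated molecules in the gas phase reads 11.8 kcal/mol at B3LYP-D3(BJ)/def2-SVP, 20.5 kcal/mol at B3LYP/6-31G(d), 14.2 kcal/mol at M06-2X/6-31G(d), 19.4 kcal/mol at ωB97X-D/def2-TZVP and 16.9 kcal/mol at ωB97M-V/def2-TZVP. The blind forecast of 18.0 kcal/mol for the barrier in electronic energy with zero-point energy above the separated molecules at ωB97M-V/def2-TZVP//B3LYP-D3(BJ)/def2-SVP in the gas phase was 1.1 kcal/mol too high, which counts as a hit.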